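`CCCc1nc([S@:7]([CH2:9][CH:4]=[CH2:2])=[O:5])n2c(O)nnc2c1Cc1ccc(-c2ccccc2-c2nn[nH]n2)cc1`

The bond to make is C2-O5 and the bond to break is C9-S7, and I read both off this drawing: `CCCc1nc([S@:7]([CH2:9][CH:4]=[CH2:2])=[O:5])n2c(O)nnc2c1Cc1ccc(-c2ccccc2-c2nn[nH]n2)cc1>>c1cc(c(cc1)-c1ccc(cc1)Cc1c(CCC)nc([S:7][O:5][CH2:2][CH:4]=[CH2:9])n2c1nnc2O)-c1n[nH]nn1`. In the reactant, S7 carries three things: O5, the chain through C9, and a ring carbon that sits between two ring nitrogens. The chain runs C9, C4, C2, with the double bond between C4 and C2, and C2 is a bare methylene end. In the product, O5 sits between S7 and C2, and C9 has become the methylene end. Reading on, C2-C4 turns into a single bond, C4-C9 becomes a double bond, and S7-O5 becomes single. The three chain carbons carry only hydrogens besides their bonds to each other and to sulfur or oxygen. The propyl group, the hydroxyl group and the biaryl arm with its tetrazole stand on other ring carbons, and none of them is on a reacting atom.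

The reaction is a [2,3]-sigmatropic shift of an allyl sulfoxide.

Oxygen has to bond to the third carbon counted from sulfur, while that sulfur gives up its chain. How far apart are C2 and O5 at the saddle, and how far is C9 from S7 there? How much bonding does each pair show, and what do the sulfur-oxygen link and the two chain bonds look like in that same picture? How high is the climb, and does the step give energy back or cost it?

Take the distances, with two values for scale: C9-S7 measuring 1.84 Å at the start of the path and C2-O5 measuring 1.45 Å at the product end. Between those pictures sit 2.06 Å for C2-O5 and 2.40 Å for C9-S7 in the transition structure.

Now the bonding. Here, the Wiberg bond orders were computed with GFN2-xTB. The two bonds in play show a bond order of 0.31 for C2-O5 at the transition state and a bond order of 0.37 for C9-S7. The link between sulfur and oxygen has a bond order of 1.65 for S7-O5. Along the chain, the saddle point has a bond order of 1.47 for C4-C9 and a bond order of 1.48 for C2-C4.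

That leaves the energy. Behind the energies and coordinates stands a neural network potential named OrbMol v2. Note that gas-phase electronic energy is meant, measured from the path's first minimum, except where stated. The calculation gives a barrier of 19.9 kcal/mol. For the step as a whole, the answer to the last question is a -6.3 kcal/mol reaction energy, between the path's two minima. The path began from one initial conformer. The potential was built to copy ωB97M-V/def2-TZVPD. The energy of the saddle point was lowered by three tenths of a kcal/mol, a shift fitted to DFT on steps of this kind. The sign of the gas-phase reaction energy is no guide to solution, where an allylic sulfoxide is as a rule favoured over its sulfenate, though less so with an electron-poor ring on sulfur.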